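`C1CC1[C:4]#[N+:7][O-:1].COC[C:9]#[CH:2]>>COC[c:9]1[c:4](C2CC2)[n:7][o:1][cH:2]1`

`C1CC1[C:4]#[N+:7][O-:1].C[C:9]#[CH:2]>>C[c:9]1[c:4](C2CC2)[n:7][o:1][cH:2]1`

Read from left to right, both reactions drawn here are of one class: each is a 1,3-dipolar cycloaddition of a nitrile oxide to an alkyne.

The two structures differ at one position: the group on C9 is methoxymethyl in the methoxymethyl member and methyl in the methyl member. One nitrile oxide serves both reactions, a three-atom unit C4-N7-O1 with a cyclopropyl ring on C4, a formal positive charge on N7 and a formal negative charge on O1. Its partner in each reaction is a terminal alkyne, with C2 bearing hydrogen and C9 bearing the varied group. In both members, C4-C9 forms and O1-C2 forms, and these two new bonds close a ring of five atoms. No bond breaks as drawn. C4-N7 drops from a triple to a double bond, and C9-C2 drops from a triple to a double bond. The varied group stands directly on C9, an atom that gains a bond. In the methoxymethyl member, a methylene carbon links C9 to the ether oxygen, which carries a methyl group. Each product is an isoxazole: the ring O1, N7, C4, C9, C2 holds cyclopropyl on C4, hydrogen on C2, and on C9 the methoxymethyl group or the methyl group.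

The zero of both barriers is the separated molecules; every barrier below is computed at B3LYP-D3(BJ)/def2-SVP in the gas phase; gaps of 1.0 kcal/mol or less are left uncalled; the geometries come from B3LYP-D3(BJ)/def2-SVP for both kinds of energy, the harmonic frequencies from the same level; a free energy here means 298.15 K and an ideal gas at 1 atm for every molecule; two freely moving molecules have become one body at the saddle point, which trades translation and rotation for vibration, and the free energy counts this trade where the electronic energy does not. The methoxymethyl member's barrier stands at 9.5 kcal/mol and the methyl member's at 12.3 kcal/mol in electronic energy: the methoxymethyl member has the lower one, by 2.8 kcal/mol. In free energy the barrier is 22.5 kcal/mol for the methoxymethyl member and 24.5 kcal/mol for the methyl member: the methoxymethyl member has the lower one, by 2.0 kcal/mol. Between electronic energy and free energy the two barriers move by +13.0 kcal/mol (the methoxymethyl member) and +12.2 kcal/mol (the methyl member): the gap (the methyl member's barrier less the methoxymethyl member's) goes from +2.8 kcal/mol to +2.0 kcal/mol and so moves by 0.8 kcal/mol. With 101 pairs of 82 reactions of this class counted, the same change of the kind of energy moves a barrier by 12.2 kcal/mol in the median and a pair's gap by 0.7 kcal/mol, sizes without sign; eight of ten gaps move by 1.2 kcal/mol or less; counted over the 51 pairs whose gap is called in electronic energy: the same order in free energy in 39, the other order in none, too close to call in 12; the count holds this pair too. As for a further pair of this class, take the gap in electronic energy as the estimate of the gap in free energy, usually to within 1.2 kcal/mol; a single barrier is another matter: its median move, 12.2 kcal/mol, is at least twice the gap's, 0.7 kcal/mol; how true the harmonic treatment is lies outside these numbers. This pair's gap moves by 0.8 kcal/mol, within the 1.2 kcal/mol that eight of ten keep; the order of the two holds, with the methoxymethyl member the lower in electronic energy as in free energy.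

How often such an estimate holds was counted on some computed cases of the class; for further cases it may hold less often.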